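In `FC(F)[C:6]#[N+:2][S-:5].CC(C)(C)[C:3]#[CH:4]>>CC(C)(C)[c:3]1[c:6](C(F)F)[n:2][s:5][cH:4]1`, a difluoromethyl group sits on C6, and C6 is triply bonded to N2, which carries the positive formal charge. N2 is bonded to S5, which carries the negative formal charge and has no other neighbour. In the alkyne a tert-butyl group sits on C3 and a single hydrogen sits on C4, and C3 and C4 are joined by a triple bond.

What does the product hold? It holds a five-membered ring of three carbons, one nitrogen and one sulfur. Read round, that ring runs S5, N2, C6, C3, C4 and closes back on S5.

Which bonds must form to close it? Two: C6-C3 and S5-C4. C6-C3 joins the carbon bearing the difluoromethyl group to the carbon bearing the tert-butyl group, so these two groups stand on neighbouring ring carbons. S5-C4 joins the sulfur to the hydrogen-bearing end of the alkyne, so that hydrogen stays on the ring carbon next to sulfur. Every atom of both reactants appears in the product, and the nitrogen-sulfur bond stands on both sides of the drawing.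

And the two triple bonds? C6-N2 and C3-C4 are triple bonds on the left and ring bonds on the right. The product is drawn with no formal charge on any atom.

How high is the saddle point between these two sides?

Each number in a solvent rests on single points at the gas-phase geometries, in electronic energy at B3LYP-D3(BJ)/def2-SVP, and is set against the gas phase; the barrier is counted from the complex of the two partners; up to 0.5 kcal/mol counts as about the same.

The calculation gives this step a barrier of 13.2 kcal/mol in the gas phase.

The conductor-like model raises the barrier by 1.7 kcal/mol in acetonitrile and raises it by 0.9 kcal/mol in toluene.

SMD raises the barrier by 2.2 kcal/mol in acetonitrile and raises it by 1.4 kcal/mol in toluene.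

Which of the two continuum models is used, the conductor-like one or SMD, moves the barrier by no more than 0.5 kcal/mol for either solvent.

The charges are IAO charges.

The labelled atoms are C6, N2 and S5 in one molecule and C3 and C4 in the other: C6-C3 and S5-C4 form at them, and C6-N2 and C3-C4 go from triple bonds as drawn to ring bonds.

At the transition state the labelled atoms bear 0.12 e more charge, signs aside, than at the reactant end of the path.

In every 100 steps computed alike whose labelled atoms bear over 0.10 e more charge, signs aside, at the transition state, acetonitrile in the conductor-like model lowers the barrier in 64, raises it in 16 and leaves it about the same in 20: this step belongs to the 16 with the higher barrier; in SMD acetonitrile raises this step's barrier.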